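Look at what sits on the reacting atoms of the two molecules. In the diene `CC/[CH:8]=[CH:9]/[CH:2]=[CH2:7]`, C8 carries the ethyl group, while C7 at the other terminus is a bare methylene end. In the aldehyde `c1cc(C[CH:4]=[O:5])co1`, C4 carries a methylene link to the furan ring, and O5 carries no group at all.

Which bonds can form between them? You have a fork here. In `CC/[CH:8]=[CH:9]/[CH:2]=[CH2:7].c1cc(C[CH:4]=[O:5])co1>>CC[C@H:8]1[CH:9]=[CH:2][CH2:7][C@@H:4](Cc2ccoc2)[O:5]1`, drawn for the endo meta path, C7-C4 forms and C8-O5 forms: that is the meta regiochemistry. In `CC/[CH:8]=[CH:9]/[CH:2]=[CH2:7].c1cc(C[CH:4]=[O:5])co1>>CC[C@@H:8]1[CH:9]=[CH:2][CH2:7][O:5][C@@H:4]1Cc1ccoc1`, drawn for the endo ortho path, C8-C4 forms and C7-O5 forms: that is the ortho regiochemistry. Either way a ring closes, C2-C9 rises to a double bond and C2-C7, C8-C9 and C4-O5 drop to single bonds. Each regiochemistry then goes by two names, endo and exo, which gives you four paths: endo meta, exo meta, endo ortho and exo ortho. At all four transition states the reacting atoms form a ring of six atoms.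

What would you forecast from these structures alone? The forecaster reasoned that the carbonyl carbon C4 would seek the diene terminus richest in electrons. It reasoned that an alkyl group on one terminus would enrich the far terminus, and it judged that C7 would be the best partner for C4. The forecaster argued that the meta pairing would also keep the ethyl group and the furan arm apart, and it judged that both ortho paths would sit above both meta paths. Within the meta pair the forecaster thought that the furan ring could rest over the diene on the endo path, and it judged that endo meta would sit just below exo meta. Within the ortho pair the forecaster thought that endo would bring the furan arm and the ethyl group onto one face, and it judged that exo ortho would sit below endo ortho.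

Here the level is ωB97M-V/def2-TZVP//B3LYP-D3(BJ)/def2-SVP in the gas phase, energies are told in electronic energy and a barrier is measured from the separated molecules, save where something else is named. The blind forecast that the barriers would rise in the order the endo meta path, the exo meta path, the exo ortho path and the endo ortho path does not hold: in rising order of the barrier in electronic energy above the separated molecules at ωB97M-V/def2-TZVP//B3LYP-D3(BJ)/def2-SVP in the gas phase: the endo meta path, 21.5 kcal/mol, and the exo meta path, 21.7 kcal/mol, about the same; the endo ortho path, 25.0 kcal/mol; the exo ortho path, 26.2 kcal/mol.

Go through the paths pair by pair, and start with the meta pair: the barrier in electronic energy above the separated molecules at ωB97M-V/def2-TZVP//B3LYP-D3(BJ)/def2-SVP in the gas phase of the exo meta path and that of the endo meta path lie 0.2 kcal/mol apart, which counts as about the same. The endo meta path and the exo meta path lie too close to name a winner. Now set the endo ortho path beside endo meta: the barrier in electronic energy above the separated molecules at ωB97M-V/def2-TZVP//B3LYP-D3(BJ)/def2-SVP in the gas phase of the endo meta path lies 3.5 kcal/mol below that of the endo ortho path. The exo ortho path comes next: the barrier in electronic energy above the separated molecules at ωB97M-V/def2-TZVP//B3LYP-D3(BJ)/def2-SVP in the gas phase of the endo meta path lies 4.7 kcal/mol below that of the exo ortho path.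

What do the transition states look like? Charges are IAO charges and bond orders are Wiberg bond orders in the IAO basis, at B3LYP-D3(BJ)/def2-SVP. The transition state is central in all four paths. Take the new bonds path by path. C7-C4 has made 52% of its change in bond order at the transition state of the endo meta path, and C8-O5 has made 32% of its change in bond order. At the transition state of the endo meta path, C7-C4 is further along than C8-O5. The exo meta path has its own figures: C7-C4 has made 50% of its change in bond order at the transition state of the exo meta path, and C8-O5 has made 34% of its change in bond order. Then come the ortho paths. C8-C4 has made 48% of its change in bond order at the transition state of the endo ortho path, and C7-O5 has made 39% of its change in bond order. C8-C4 has made 47% of its change in bond order at the transition state of the exo ortho path, and C7-O5 has made 40% of its change in bond order.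

Now look at the oxygen. In rising order of the charge on O5 at the transition state: the endo meta path, -0.49 e, and the exo meta path, -0.48 e, about the same; the endo ortho path, -0.45 e, and the exo ortho path, -0.44 e, about the same. Does the charge on O5 go along with the barrier? Among the four paths, in every pair that differs in both, the lower barrier in electronic energy above the separated molecules at ωB97M-V/def2-TZVP//B3LYP-D3(BJ)/def2-SVP in the gas phase goes with the more negative charge on O5 at the transition state; in one further pair the barrier differs though that charge does not.

Now turn to the two sides of the reaction. In rising order of the reaction energy in electronic energy between the separate, relaxed molecules of the two sides at ωB97M-V/def2-TZVP//B3LYP-D3(BJ)/def2-SVP in the gas phase: the endo meta path, -30.0 kcal/mol, and the exo meta path, -29.5 kcal/mol, about the same; the endo ortho path, -26.3 kcal/mol, and the exo ortho path, -26.1 kcal/mol, about the same. Does the reaction energy go along with the barrier? Among the four paths, in every pair that differs in both, the lower barrier in electronic energy above the separated molecules at ωB97M-V/def2-TZVP//B3LYP-D3(BJ)/def2-SVP in the gas phase goes with the lower reaction energy between the separate, relaxed molecules of the two sides; in one further pair the barrier differs though the reaction energy does not.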